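`O=[C:2]1[CH2:8][C:1](c2ccccc2)=[C:6](Cl)[CH2:5][O:4]1`

The bonds to be made and broken are these: C8-C2 breaks, C5-O4 breaks, C8-C1 rises to a double bond, C6-C5 rises to a double bond, O4-C2 rises to a double bond, and C1-C6 drops to a single bond. The whole change reads `O=[C:2]1[CH2:8][C:1](c2ccccc2)=[C:6](Cl)[CH2:5][O:4]1>>O=[C:2]=[O:4].Cl[C:6]([C:1](c1ccccc1)=[CH2:8])=[CH2:5]`. The reactant, `O=C1CC(c2ccccc2)=C(Cl)CO1`, is a cyclic ester, labelled as `O=[C:2]1[CH2:8][C:1](c2ccccc2)=[C:6](Cl)[CH2:5][O:4]1`. Its ring has six members, five carbons and one oxygen. Going round the ring from the carbonyl carbon C2, the next atom is the methylene carbon C8, then comes C1, which carries the phenyl group, then C6, which carries the chlorine atom, then the methylene carbon C5, and then the ring oxygen O4, which is joined back to C2. C1 and C6 are the two carbons of the ring double bond. C2 also bears the carbonyl oxygen, so C2 and O4 belong to the ester group. The phenyl group stands next to C8, and the chlorine atom stands next to C5. C8 and C5 each carry two hydrogen atoms.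

One molecule gives two. The first product is carbon dioxide, `O=[C:2]=[O:4]`, built from C2, O4 and the carbonyl oxygen. The second product is the diene `[CH2:5]=[C:6](Cl)[C:1](=[CH2:8])c1ccccc1`, an open chain of the four carbons C5, C6, C1 and C8. C5 and C8 are its two methylene ends, and C6 and C1 are its two inner carbons, joined to each other. The chlorine atom stays on C6 and the phenyl group stays on C1, so the two groups sit on neighbouring inner carbons of the diene, each beside one methylene end.

38 reactions that we have computed ourselves make up a card of this reaction's class: each, as drawn, a retro-hetero-Diels-Alder loss of carbon dioxide from a 3,6-dihydro-2-pyranone to a diene, each with a path that joins its two ends; all of them start from a 3,6-dihydro-2-pyranone with groups at positions 4 and 5, and have an aryl or hetaryl group as their varied group. A barrier counts from the minimum at the reactant end of the path; all energies are electronic, at ωB97M-V/def2-TZVP//B3LYP-D3(BJ)/def2-SVP in the gas phase. On the card the middle eight tenths of the barriers run from 43.0 kcal/mol to 48.5 kcal/mol, around a median of 44.5 kcal/mol. With each member left out in turn, the median of the others misses its barrier by 1.7 kcal/mol on the mean and comes within two kcal/mol for 71% of them. Left out in its turn, this reaction is given 44.5 kcal/mol. The barrier from the calculation itself is 45.1 kcal/mol. This barrier lies inside the span in which eight of ten of the card's barriers lie. The estimate came out 0.6 kcal/mol too low, a miss smaller than the card's mean error of 1.7 kcal/mol. At the saddle point, C8-C2: between 1.70 Å and 1.78 Å in eight of ten of the card's reactions, 1.75 Å by the card's estimate, 1.72 Å in the calculation; C5-O4: between 2.17 Å and 2.25 Å in eight of ten of the card's reactions, 2.22 Å by the card's estimate, 2.23 Å in the calculation. The saddle point is central, judged by how far the bond changes have come.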